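Begin at the reactant end of the path, before any bond has started to change, with the reaction as drawn: `C[C:4]#[N+:1][O-:3].COC(=O)[C:8]#[C:6]C(F)(F)F>>COC(=O)[c:8]1[o:3][n:1][c:4](C)[c:6]1C(F)(F)F`. As drawn, from left to right, this step is a 1,3-dipolar cycloaddition of a nitrile oxide to an alkyne.

What are the two molecules at this end? The nitrile oxide `C[C:4]#[N+:1][O-:3]` is a chain of three reacting atoms. C4 is triple-bonded to N1, N1 carries the formal positive charge, and O3, bonded to N1 alone, carries the formal negative charge. The alkyne `COC(=O)[C:8]#[C:6]C(F)(F)F` has its triple bond between C6 and C8.

What do the reacting atoms bear? On the nitrile oxide, a methyl group sits on C4, and N1 and O3 bear no other group. On the alkyne, neither end bears a hydrogen atom. C6 carries the trifluoromethyl group, with its three fluorine atoms on the carbon bonded to C6. C8 carries the methyl ester group, and its carbonyl carbon is bonded directly to C8.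

Which new bonds are drawn? There are two: C4-C6 forms and O3-C8 forms. The carbon of the nitrile oxide thus joins the alkyne carbon that bears the trifluoromethyl group, and the oxygen joins the alkyne carbon that bears the ester group. No bond between the reacting atoms breaks.

What becomes of the bonds already there? C4-N1 and C6-C8 are triple bonds in the reactants. In the product both are bonds of the ring, and neither is triple. N1 and O3 stay bonded to each other, and that bond is drawn single at both ends of the reaction.

What stands at the product end? The product is `COC(=O)[c:8]1[o:3][n:1][c:4](C)[c:6]1C(F)(F)F`. Its ring runs from O3 to N1, on to C4, on to C6, on to C8 and back to O3, so it has five members. The formal charges on N1 and O3 are gone. The methyl group stays on C4, the trifluoromethyl group on C6 and the ester group on C8, so the trifluoromethyl group stands on the ring atom between the carbons that bear the other two groups.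

What lies between these two ends? A single saddle point, at which the reacting atoms C4, C6, C8, O3 and N1 form a ring of five atoms.

Counted from the complex of the two partners, the energies are electronic, at B3LYP-D3(BJ)/def2-SVP in the gas phase; how far a bond has come is measured by the share made of its change in Wiberg bond order from end to end of the path. The barrier comes to 12.6 kcal/mol, the reaction energy to -77.9 kcal/mol. The saddle point in numbers: C4-C6 2.22 Å (bond order 0.27) and O3-C8 2.32 Å (bond order 0.19).

There the two forming bonds have come 19% of their way on the mean; in its class, 118 steps computed alike, the median is 18% and eight of ten lie between 16% and 20%: this step lies at the upper edge of that span, within a point of its end. Of these steps the half with a reaction energy of -76.2 kcal/mol or under has its saddle points at a median of 17%, the other half at 19%: in this class the bonds have come less far at the saddle points of the more downhill steps; this step is of the more downhill half. Over 87 classes computed alike the classes' saddle points lie at a median of 27% in the most downhill third of the classes, by their median reaction energies (-107.9 kcal/mol to -31.5 kcal/mol), of 39% in the middle third and of 51% in the third at the uphill end (-9.5 kcal/mol to +39.7 kcal/mol); this step's class, at -76.2 kcal/mol, stands in the first third; for related steps textbooks know this direction, the more downhill the earlier the saddle point, as the Hammond postulate. Eight of ten or more of the steps of this step's class keep within 2 points of its median; allow for as much on a next step of the class; less far the more downhill that next step is.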